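Let us put the reactant on the board, `C[C-:8]=[N+:7]=[CH:2]/[CH:4]=[CH:6]/C`, and read it from left to right. A methyl group sits on C8, and C8 carries the formal negative charge. C8 is drawn with a double bond to N7, which carries the formal positive charge, and N7 is drawn with a double bond to C2. C2 bears one hydrogen and is joined by a single bond to C4. C4 and C6 each bear one hydrogen and share a double bond drawn trans, and a second methyl group caps C6. So each end of the reacting chain, C8 and C6, holds a methyl group, and the three atoms between them hold nothing but hydrogen or, on N7, nothing at all.

Now the product, `C[C:8]1=[N:7][CH:2]=[CH:4][CH:6]1C`. C8, N7, C2, C4 and C6 make up a ring of five atoms, and the formal charges are gone. The one new link is C6-C8, which forms and closes the ring. Inside the ring the drawn double bonds have moved. C6-C4 drops to a single bond. C2-C4 rises to a double bond. C2-N7 drops to a single bond. The link between C8 and N7 is drawn double on both sides, and we leave it alone. The reacting atoms form the same ring of five at the transition state.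

What do we want to know? How far apart do C6 and C8 stand where the bonds start to change, and what is the energy there? Where on the path does the transition state lie? How high is the barrier? And how far has the ring closure come once the top is passed?

Two conventions go on the board: the bond orders are of Wiberg's kind, in the IAO basis, and what follows is electronic energy at B3LYP-D3(BJ)/def2-SVP in the gas phase wherever nothing else is named, with each barrier counted from the minimum at the reactant end of the path.

We start at the reactant end of the path and keep our eyes on the two methyl-bearing carbons. The calculation gives us a point there: 2% into the stretch of the path in which the bonds change, the electronic energy at B3LYP-D3(BJ)/def2-SVP in the gas phase stands at 9.3 kcal/mol above the minimum at the reactant end of the path; C6-C8 is 2.79 Å long (bond order 0.14).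

Next we ask for the top of the profile. According to the calculation, the transition state lies at 34% of the stretch of the path in which the bonds change, and judged by how far the bond changes have come, the transition state is early. As for the overall form of the profile, the path runs in one stage.

Now the height. For this ring closure the calculation gives a barrier in electronic energy above the minimum at the reactant end of the path at B3LYP-D3(BJ)/def2-SVP in the gas phase that comes to 13.1 kcal/mol. On the same geometries the second treatment gives a barrier in electronic energy above the minimum at the reactant end of the path at ωB97M-V/def2-TZVP//B3LYP-D3(BJ)/def2-SVP in the gas phase that comes to 10.0 kcal/mol.

We move on past the top, toward the product end, and look again at the distance between the two chain ends and at the bond order between them. In the calculation, 50% into the stretch of the path in which the bonds change, the electronic energy at B3LYP-D3(BJ)/def2-SVP in the gas phase stands at 10.8 kcal/mol above the minimum at the reactant end of the path; C6-C8 is 2.23 Å long (bond order 0.51).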